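Notes to self on the rearrangement of `C/[CH:9]=[CH:4]\[CH2:7][O:8][CH:5]=[CH2:1]` to `C[C@@H:9]([CH2:1][CH:5]=[O:8])[CH:4]=[CH2:7]`.

Start with who sits where. C9 is an alkene carbon and bears the methyl group; its double-bond partner is C4, and the two substituents of that alkene are drawn cis. C4 is bonded to the methylene C7, and C7 hangs on the ether oxygen O8. On the other side of O8 is a vinyl group: C5 bonded to the oxygen, C1 as the terminal methylene. So the chain C1, C5, O8, C7, C4, C9 is an unbroken row of six atoms with a double bond at each end and the oxygen in the middle.

What has to happen to reach the product? C1-C9 forms, which joins the two ends of the row. O8-C7 breaks in the middle. The rest is bookkeeping of double bonds. C5-O8 rises to a double bond, giving the aldehyde. C7-C4 rises to a double bond, giving the new terminal vinyl group. C1-C5 drops to a single bond and C4-C9 drops to a single bond. C9 ends up with four different neighbours, a stereocentre carrying the methyl group.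

At the saddle point the reacting atoms form a ring of six atoms, and the optimised shape is a boat.

Open questions for these notes: how high is the barrier of this step, how much energy does the step release, and how far does each number depend on the level chosen for the energy? All structures, the saddle point and the minima on both sides, were optimised once only; every other level is a single point on them.

Convention before any energy: the level is B3LYP-D3(BJ)/def2-SVP in the gas phase and the energies are given in electronic energy, unless something else is named; a barrier is counted from the reactant at its lowest located minimum.

For the geometry's own level the result is a 32.6 kcal/mol barrier in electronic energy above the reactant at its lowest located minimum at B3LYP-D3(BJ)/def2-SVP in the gas phase. The product side gives a -15.9 kcal/mol reaction energy in electronic energy between the separate, relaxed molecules of the two sides at B3LYP-D3(BJ)/def2-SVP in the gas phase.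

Now the other levels by name, the smaller basis set to begin with. Leaving out the correction term, set against B3LYP-D3(BJ)/def2-SVP, B3LYP/def2-SVP//B3LYP-D3(BJ)/def2-SVP raises the barrier, counted from the reactant at its lowest located minimum, by 3.4 kcal/mol, both in electronic energy in the gas phase. The reaction energy there is a -14.1 kcal/mol reaction energy in electronic energy between the separate, relaxed molecules of the two sides at B3LYP/def2-SVP//B3LYP-D3(BJ)/def2-SVP in the gas phase.

Next one: set against B3LYP-D3(BJ)/def2-SVP, PBE0-D3(BJ)/def2-SVP//B3LYP-D3(BJ)/def2-SVP raises the barrier, counted from the reactant at its lowest located minimum, by 3.8 kcal/mol, both in electronic energy in the gas phase. It comes with a -16.8 kcal/mol reaction energy in electronic energy between the separate, relaxed molecules of the two sides at PBE0-D3(BJ)/def2-SVP//B3LYP-D3(BJ)/def2-SVP in the gas phase.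

Then: set against B3LYP-D3(BJ)/def2-SVP, ωB97X-D/def2-SVP//B3LYP-D3(BJ)/def2-SVP raises the barrier, counted from the reactant at its lowest located minimum, by 7.6 kcal/mol, both in electronic energy in the gas phase. Its energy of reaction is a -17.6 kcal/mol reaction energy in electronic energy between the separate, relaxed molecules of the two sides at ωB97X-D/def2-SVP//B3LYP-D3(BJ)/def2-SVP in the gas phase.

On to the two levels with the other basis set: set against B3LYP-D3(BJ)/def2-SVP, M06-2X/def2-TZVP//B3LYP-D3(BJ)/def2-SVP raises the barrier, counted from the reactant at its lowest located minimum, by 7.5 kcal/mol, both in electronic energy in the gas phase. Alongside stands a -14.3 kcal/mol reaction energy in electronic energy between the separate, relaxed molecules of the two sides at M06-2X/def2-TZVP//B3LYP-D3(BJ)/def2-SVP in the gas phase.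

Finally, set against B3LYP-D3(BJ)/def2-SVP, ωB97M-V/def2-TZVP//B3LYP-D3(BJ)/def2-SVP raises the barrier, counted from the reactant at its lowest located minimum, by 6.3 kcal/mol, both in electronic energy in the gas phase. This level has a -16.8 kcal/mol reaction energy in electronic energy between the separate, relaxed molecules of the two sides at ωB97M-V/def2-TZVP//B3LYP-D3(BJ)/def2-SVP in the gas phase.

For quick lookup, all barriers in one line: the barrier in electronic energy above the reactant at its lowest located minimum in the gas phase, always with the saddle point and the minima on both sides as optimised at B3LYP-D3(BJ)/def2-SVP, comes to 32.6 kcal/mol at B3LYP-D3(BJ)/def2-SVP, 36.1 kcal/mol at B3LYP/def2-SVP, 40.2 kcal/mol at M06-2X/def2-TZVP, 36.4 kcal/mol at PBE0-D3(BJ)/def2-SVP, 38.9 kcal/mol at ωB97M-V/def2-TZVP and 40.2 kcal/mol at ωB97X-D/def2-SVP.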